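Which groups sit on the reacting atoms? In `CC(C)[C@@:1](C)([CH3:4])[N+:6](C)(C)[O-:5]>>CC(C)[C:1](C)=[CH2:4].C[N:6](C)[OH:5]`, C1 carries an isopropyl group, a methyl group, the methyl carbon C4 and N6. N6 carries two methyl groups and O5, with a formal positive charge on N6 and a formal negative charge on O5. H4 is one of the three hydrogens on C4. As drawn, from left to right, this step is a Cope elimination.

What stands on each side? The left side holds one molecule, the tertiary amine oxide `CC(C)C(C)(C)[N+](C)(C)[O-]`. The right side holds two, the alkene `C=C(C)C(C)C` and the hydroxylamine `CN(C)O`.

Which bonds form and break between the named atoms? H4-C4 breaks, H4-O5 forms, and C1-N6 breaks.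

What is new in the products? C4-C1 rises to a double bond, with C4 now a methylene end and C1 bearing the isopropyl and methyl groups on the alkene carbon. O5 now bears the former H4, and N6 is neutral.

On geometries from B3LYP-D3(BJ)/def2-SVP throughout: electronic energies in the gas phase, with barriers from the reactant at its lowest located minimum. From B3LYP-D3(BJ)/def2-SVP to B3LYP-D3(BJ)/def2-TZVP this step's barrier goes from 14.2 kcal/mol to 15.4 kcal/mol: by +1.2 kcal/mol. Eight of ten of the 58 steps of its class computed alike show a move between +1.7 kcal/mol and +3.7 kcal/mol, with a median of +2.9 kcal/mol: this step lies under the lower end of that span. For a next step of this class computed alike, add the class's median to its barrier at B3LYP-D3(BJ)/def2-SVP and allow 1.2 kcal/mol either way for the barrier at B3LYP-D3(BJ)/def2-TZVP: eight of ten or more of the counted steps lay inside. If nothing is added, this step's barrier at B3LYP-D3(BJ)/def2-SVP is 1.2 kcal/mol off the one at B3LYP-D3(BJ)/def2-TZVP; the class's median added gives a sum of 17.1 kcal/mol, 1.7 kcal/mol away: outside the allowance; for this one step adding the median widens the miss. This step belongs to the 58 steps counted. On the same geometries the more reliable ωB97M-V/def2-TZVP gives this step a barrier of 23.4 kcal/mol.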